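In `COC/[CH:3]=[CH:2]/[CH2:9][SiH2:8]C>>COC[C@H:3]([CH:2]=[CH2:9])[SiH2:8]C`, the silicon atom Si8 carries a methyl group and two hydrogens, and its fourth bond goes to the methylene carbon C9. C9 is joined to C2, and C2 is double-bonded to C3. C3 carries one hydrogen and a methoxymethyl group, whose oxygen stands two bonds away from C3. On the right-hand side Si8 is bonded to C3, which is now a stereocentre bearing the methoxymethyl group, one hydrogen and a vinyl group built from C2 and C9. As drawn, Si8-C3 forms and Si8-C9 breaks. C2-C3 drops to a single bond, and C9-C2 rises to a double bond. The step drawn here, read from left to right, is a 1,3-silyl shift of an allylsilane.

The structures leave the energetics open. How high does the saddle point between them stand? From which zero is that height counted? What becomes of the figure when the energy is evaluated another way on the same geometries, and when a continuum medium takes the place of the isolated molecule? Where, in energy, does the path end?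

One convention comes first: unless something else is named, an energy here is an electronic energy at ωB97M-V/def2-TZVP on geometries from B3LYP-D3(BJ)/def2-SVP in the gas phase, and a barrier is counted from the reactant at its lowest located minimum. On that count the calculation gives a barrier of 49.8 kcal/mol in electronic energy above the reactant at its lowest located minimum at ωB97M-V/def2-TZVP//B3LYP-D3(BJ)/def2-SVP in the gas phase.

Only one molecule stands on the left of the arrow, so any zero is a minimum of that molecule. The path down from the saddle point offers a starting point of its own, the minimum at its reactant end. Here the calculation shows a barrier of 49.8 kcal/mol in electronic energy above the minimum at the reactant end of the path at ωB97M-V/def2-TZVP//B3LYP-D3(BJ)/def2-SVP in the gas phase.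

Now keep the geometries and change the method that evaluates the energy. On the geometries optimised at B3LYP-D3(BJ)/def2-SVP, the saddle point's and those of the minima on both sides, the barrier in electronic energy above the reactant at its lowest located minimum in the gas phase comes to 52.0 kcal/mol at B3LYP-D3(BJ)/def2-SVP, 50.0 kcal/mol at M06-2X/6-311+G(d,p), 49.4 kcal/mol at PBE0-D3(BJ)/def2-SVP, 52.9 kcal/mol at ωB97X-D/def2-SVP and 49.8 kcal/mol at ωB97M-V/def2-TZVP. Three of these levels can also be set beside the level of the geometries. Set against B3LYP-D3(BJ)/def2-SVP, M06-2X/6-311+G(d,p)//B3LYP-D3(BJ)/def2-SVP lowers the barrier, counted from the reactant at its lowest located minimum, by 2.0 kcal/mol, both in electronic energy in the gas phase. Likewise, set against B3LYP-D3(BJ)/def2-SVP, PBE0-D3(BJ)/def2-SVP//B3LYP-D3(BJ)/def2-SVP lowers the barrier, counted from the reactant at its lowest located minimum, by 2.6 kcal/mol, both in electronic energy in the gas phase. In the third comparison, set against B3LYP-D3(BJ)/def2-SVP, ωB97X-D/def2-SVP//B3LYP-D3(BJ)/def2-SVP moves the barrier, counted from the reactant at its lowest located minimum, by 0.9 kcal/mol, which counts as about the same, both in electronic energy in the gas phase.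

The continuum models come next, three of them, each compared at the level of the geometries. Going from the gas phase to a conductor-like polarizable continuum model of toluene at B3LYP-D3(BJ)/def2-SVP, in electronic energy, moves the barrier, counted from the reactant at its lowest located minimum, by 0.6 kcal/mol, which counts as about the same. With the second model, going from the gas phase to the SMD (solvation model based on density) continuum model of toluene at B3LYP-D3(BJ)/def2-SVP, in electronic energy, moves the barrier, counted from the reactant at its lowest located minimum, by 0.1 kcal/mol, which counts as about the same. With the third, going from the gas phase to the SMD (solvation model based on density) continuum model of acetonitrile at B3LYP-D3(BJ)/def2-SVP, in electronic energy, moves the barrier, counted from the reactant at its lowest located minimum, by 0.9 kcal/mol, which counts as about the same.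

Where does the step lead, once Si8 is bonded to C3? The calculation finds a reaction energy in electronic energy between the minima at the two ends of the path at B3LYP-D3(BJ)/def2-SVP in the gas phase that comes to 3.7 kcal/mol. The step shows a reaction energy in electronic energy between the minima at the two ends of the path at ωB97M-V/def2-TZVP//B3LYP-D3(BJ)/def2-SVP in the gas phase that comes to 3.7 kcal/mol.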